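What does this step do to the bonds of the ring, and how high is its barrier?

Let us begin with the groups around the reacting atoms, in the reaction as drawn: `CO[B:1](OC)[C@H:4]1[CH:2]=[CH:6][CH:7]=[C:8]1c1ccncc1>>CO[B:1](OC)[C@@H:2]1[CH:4]=[C:8](c2ccncc2)[CH:7]=[CH:6]1`. Boron atom B1 carries two methoxy groups and is bonded to one ring carbon, C4. C4 also bears one hydrogen and is the saturated carbon of the ring. The ring has five carbons: C4, C2, C6, C7 and C8. C4 has two ring neighbours. On one side stands C8, which bears a pyridyl group, attached through the pyridine carbon opposite the nitrogen. On the other side stands C2, which bears one hydrogen. C2-C6 is a double bond, and so is C7-C8. C6 and C7 each bear one hydrogen.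

As drawn, from left to right, this step is a [1,5]-sigmatropic shift of a boryl group around a cyclopentadiene ring.

Now follow the bonds between the labelled atoms. B1-C2 forms and B1-C4 breaks. C2-C6 drops to a single bond, and C7-C8 drops to a single bond. C4-C8 rises to a double bond, and C6-C7 rises to a double bond. The product, `CO[B:1](OC)[C@H:2]1[CH:6]=[CH:7][C:8](c2ccncc2)=[CH:4]1`, has a new saturated ring carbon, C2, bearing B1 and one hydrogen, while C4 is now a doubly bonded ring carbon bearing one hydrogen.

Barriers from the reactant at its lowest located minimum, in electronic energy, in the gas phase, on geometries optimised at B3LYP-D3(BJ)/def2-SVP. From M06-2X/def2-TZVP to ωB97M-V/def2-TZVP this step's barrier goes from 13.0 kcal/mol to 14.4 kcal/mol: by +1.4 kcal/mol. Eight of ten of the 61 steps of its class computed alike show a move between 0.0 kcal/mol and +1.3 kcal/mol, with a median of +0.7 kcal/mol: this step lies over the upper end of that span. For a next step computed alike expect the barrier at ωB97M-V/def2-TZVP within 0.7 kcal/mol of its barrier at M06-2X/def2-TZVP plus the class's median: the sum lay that near in eight of ten or more of the steps counted. For this step the sum of 13.0 kcal/mol and the median is 13.7 kcal/mol; the barrier at ωB97M-V/def2-TZVP is 14.4 kcal/mol, 0.7 kcal/mol away, within the allowance; without the median the distance is 1.4 kcal/mol; the allowance is the longer of the span's two sides from the median, so a step beyond the end nearer the median can still lie within the allowance. The 61 steps counted include this step.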